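`CC[C:10](=[CH:4]/[CH:8]=[CH2:3])/[CH:11]=[CH:9]\[CH3:7]`

Take the two structures as drawn, and start at the ends of the chain. What do you see on the atoms that gain or lose a bond? In the ethyl member, `C=C/C=C(\C=C/C)CC`, C7 is a methyl end that carries the hydrogen H7, and C3 is a methylene end at the other side of the chain C7-C9-C11-C10-C4-C8-C3. Neither end bears any group beyond its hydrogens, and C9 and C8, next to them, bear none either.

Where, then, is the change? It sits on C10, the middle atom of the seven, with three carbons on either side: an ethyl group in one member and a 4-chlorophenyl group in the other, `C=C/C=C(\C=C/C)c1ccc(Cl)cc1`.

Now write out what has to happen: `CC[C:10](=[CH:4]/[CH:8]=[CH2:3])/[CH:11]=[CH:9]\[CH3:7]>>CC[C:10](/[CH:4]=[CH:8]\[CH3:3])=[CH:11]/[CH:9]=[CH2:7]`. H7-C7 breaks and H7-C3 forms. C7-C9, C11-C10 and C4-C8 rise to double bonds, while C9-C11, C10-C4 and C8-C3 drop to single bonds. C10 itself gains no neighbour and loses none.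

What might a group in that place do to the barrier? The forecaster reasoned that partial charge and radical character would gather on the odd positions of the chain at the transition state. The forecaster judged that C10 would lie close to a node. It expected the push or pull of either group to reach those positions poorly. The forecaster concluded that the two barriers would come out about the same.

The level is ωB97M-V/def2-TZVP//B3LYP-D3(BJ)/def2-SVP in the gas phase and the energies are given in electronic energy, unless something else is named; a barrier is counted from the reactant at its lowest located minimum. The blind forecast that the two barriers would come out about the same does not hold: the barrier in electronic energy above the reactant at its lowest located minimum at ωB97M-V/def2-TZVP//B3LYP-D3(BJ)/def2-SVP in the gas phase for the 4-chlorophenyl member, 27.2 kcal/mol, is lower than that for the ethyl member, 28.5 kcal/mol. Going from one member to the other, the barrier in electronic energy above the reactant at its lowest located minimum at ωB97M-V/def2-TZVP//B3LYP-D3(BJ)/def2-SVP in the gas phase of the 4-chlorophenyl member lies 1.3 kcal/mol below that of the ethyl member. As to the gap, the blind forecast of 0.7 kcal/mol for the gap between the two barriers in electronic energy above the reactant at its lowest located minimum at ωB97M-V/def2-TZVP//B3LYP-D3(BJ)/def2-SVP in the gas phase came out 0.6 kcal/mol too small.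

Now turn to the transition state of each member, and begin with the moving hydrogen. Measure H7 against its two carbons: H7-C3 at the transition state of the ethyl member, 1.37 Å, and H7-C7, 1.38 Å, are about the same. Then the other member: H7-C3 at the transition state of the 4-chlorophenyl member, 1.37 Å, and H7-C7, 1.37 Å, are about the same.

By bond order is meant the Wiberg bond order in the IAO basis, at B3LYP-D3(BJ)/def2-SVP. How far has each bond come? At the transition state of the ethyl member, H7-C7 and H7-C3 are about equally far along. At the transition state of the 4-chlorophenyl member, H7-C7 and H7-C3 are about equally far along. Now set the two side by side: the two members are about the same in the H7-C3 distance, the H7-C7 distance, the share of its change in bond order that H7-C3 has made and the share of its change in bond order that H7-C7 has made, all at the transition state. And where on the path does the saddle point stand? The transition state is central in both members.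

Where does the step end? The reaction energy in electronic energy between the separate, relaxed molecules of the two sides at ωB97M-V/def2-TZVP//B3LYP-D3(BJ)/def2-SVP in the gas phase for the ethyl member, 0.0 kcal/mol, and that for the 4-chlorophenyl member, 0.0 kcal/mol, are about the same.

For a final look, go back to the barriers at the geometry's own level: the barrier in electronic energy above the reactant at its lowest located minimum at B3LYP-D3(BJ)/def2-SVP in the gas phase for the ethyl member, 20.9 kcal/mol, and that for the 4-chlorophenyl member, 20.8 kcal/mol, are about the same.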